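How close can anyone get to this transition state from the drawn structures alone?

Start with what the forecaster had. It saw the structures, the level, the medium and the bonds that change, and it saw no number of the calculation. The step in front of it was this: `O=[N+]([O-])/[C:5](=[CH:7]\COC[CH:1]=[CH2:9])[CH:3]=[CH2:6]>>O=[N+]([O-])[C:5]1=[CH:3][CH2:6][CH2:9][C@H:1]2COC[C@@H:7]21`. As drawn, from left to right, this step is an intramolecular Diels-Alder reaction.

Read the drawing with me. The nitro group stands on C5, an inner carbon of the chain C6, C3, C5, C7, which carries two carbon-carbon double bonds, C3-C6 and C7-C5. From C7 runs a tether of a methylene, an oxygen and a methylene, which ends at C1, and C1 is double-bonded to the terminal carbon C9. Two bonds form, C7-C1 and C6-C9. C7-C5, C3-C6 and C1-C9 each drop to a single bond, and C5-C3 rises to a double bond. The product as drawn has a six-membered carbon ring fused to a five-membered ring that holds the oxygen.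

The forecaster reasoned that the nitro group would polarize the diene and that neither pairing of ends would be electronically ideal. It expected C7-C1 to be the shorter forming bond because it closes the ring of the tether. The forecaster thought the chain would keep C1 from drifting away from C7, while C9 should swing in more loosely toward C6. The forecaster thought the nitro group would lower the barrier relative to an unsubstituted diene, and it guessed a figure for the height. It expected a central transition state from two moderately matched partners.

Now to the calculation. The saddle point it locates has a single imaginary frequency of 431i cm-1, and the path has a single stage.

At the ring-closing end of the tether, the optimised structure has C7-C1 measuring 2.15 Å at the transition state. The forecast of 2.15 Å for C7-C1 was exactly right, which counts as a hit. At the other new bond, the geometry has C6-C9 measuring 2.36 Å. The forecast of 2.35 Å for C6-C9 was 0.01 Å too short, which counts as a hit. Side by side, C7-C1 at the transition state, 2.15 Å, is shorter than C6-C9, 2.36 Å.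

Next, look at the motion across the saddle point. C7-C1 makes up 44% of the stretching of the two forming bonds in the imaginary mode, and C6-C9 makes up 56% of the stretching of the two forming bonds in the imaginary mode.

How high is the step? For the energies, unless the sentence names something else, read every energy as enthalpy at ωB97M-V/def2-TZVP on geometries from B3LYP-D3(BJ)/def2-SVP in the gas phase and every barrier as measured from the reactant at its lowest located minimum. With the saddle point and the minima on both sides kept as optimised at B3LYP-D3(BJ)/def2-SVP, the barrier in enthalpy above the reactant at its lowest located minimum in the gas phase comes to 17.1 kcal/mol at B3LYP-D3(BJ)/def2-SVP, 16.3 kcal/mol at B3LYP-D3(BJ)/6-31G(d), 14.1 kcal/mol at PBE0-D3(BJ)/def2-SVP, 20.4 kcal/mol at ωB97X-D/def2-SVP and 21.6 kcal/mol at ωB97M-V/def2-TZVP. The blind forecast of 24.0 kcal/mol for the barrier in enthalpy above the reactant at its lowest located minimum at ωB97M-V/def2-TZVP//B3LYP-D3(BJ)/def2-SVP in the gas phase was 2.4 kcal/mol too high. The step as a whole carries a -40.5 kcal/mol reaction energy at ωB97M-V/def2-TZVP//B3LYP-D3(BJ)/def2-SVP in the gas phase, in enthalpy, between the reactant and the product, each at its lowest located minimum.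

One question remains, and it needs a definition. By bond order is meant the Wiberg bond order in the IAO basis, by charge the IAO charge, at B3LYP-D3(BJ)/def2-SVP. The two new bonds stand at a bond order of 0.36 for C7-C1 at the transition state and a bond order of 0.32 for C6-C9. The bonds drawn double in the reactant carry a bond order of 1.41 for C7-C5, a bond order of 1.58 for C3-C6 and a bond order of 1.53 for C1-C9. The drawn single bond of the diene carries a bond order of 1.31 for C5-C3.

So how far along is the saddle point? C7-C1 has made 37% of its change in bond order, and C6-C9 has made 32% of its change in bond order. The two forming bonds have made 34% of their change in bond order on average. The blind forecast that the transition state would be central does not hold: the saddle point is early.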